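What is the barrier of the step below, and on what does its number depend? In the reactant of `CO[C:6]([O:1][C@H:7](c1ccccn1)[CH:2]=[CH2:4])=[CH2:3]>>CO[C:6](=[O:1])[CH2:3][CH2:4]/[CH:2]=[CH:7]/c1ccccn1`, C6 carries a methoxy group, O1 and the methylene end C3. C7 carries O1, a hydrogen, a pyridine ring joined through the carbon next to its nitrogen, and C2, which bears the methylene end C4. The new bond C3-C4 forms and O1-C7 breaks. In the product, C6-O1 rises to a double bond, C7-C2 rises to a double bond, C3-C6 drops to a single bond and C2-C4 drops to a single bond. At the saddle point the reacting atoms form a ring of six atoms, in a chair. As drawn, from left to right, this step is a Claisen-type [3,3]-sigmatropic rearrangement of an allyl vinyl or allyl aryl ether, sulfide or amine.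

From these structures the forecaster reasoned that the methoxy group on C6 should make C3 more nucleophilic. The forecaster expected the pyridine ring to stabilise partial positive or radical character at C7, and it reasoned that conjugation with the new double bond should ease the climb further. Both groups should bring the barrier below that of a plain allyl vinyl ether. The forecaster reasoned that trading a carbon-oxygen single bond and a carbon-carbon double bond for a carbon-oxygen double bond and a carbon-carbon single bond should be strongly favourable. It expected conjugation of the new double bond with the pyridine ring to add to this.

The setting, unless another is named: electronic energy, ωB97M-V/def2-TZVP//B3LYP-D3(BJ)/def2-SVP, the gas phase, with a barrier measured from the reactant at its lowest located minimum. The chair saddle point has a barrier that comes to 23.3 kcal/mol in electronic energy above the reactant at its lowest located minimum at ωB97M-V/def2-TZVP//B3LYP-D3(BJ)/def2-SVP in the gas phase. As for that climb, the blind forecast of 22.0 kcal/mol for the barrier in electronic energy above the reactant at its lowest located minimum at ωB97M-V/def2-TZVP//B3LYP-D3(BJ)/def2-SVP in the gas phase came out 1.3 kcal/mol too low, which counts as a hit.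

Which minimum serves as the zero? The count from the end of the path itself gives a barrier that comes to 19.4 kcal/mol in electronic energy above the minimum at the reactant end of the path at ωB97M-V/def2-TZVP//B3LYP-D3(BJ)/def2-SVP in the gas phase.

What does the level of theory do? On the geometries optimised at B3LYP-D3(BJ)/def2-SVP, the saddle point's and those of the minima on both sides, the barrier in electronic energy above the reactant at its lowest located minimum in the gas phase comes to 17.6 kcal/mol at B3LYP-D3(BJ)/def2-SVP, 15.4 kcal/mol at B3LYP-D3(BJ)/6-31G(d), 23.8 kcal/mol at M06-2X/6-311+G(d,p), 19.2 kcal/mol at PBE0-D3(BJ)/def2-TZVP and 23.3 kcal/mol at ωB97M-V/def2-TZVP. Against the geometry's own level, from B3LYP-D3(BJ)/def2-SVP to B3LYP-D3(BJ)/6-31G(d)//B3LYP-D3(BJ)/def2-SVP the barrier, counted from the reactant at its lowest located minimum, falls by 2.2 kcal/mol; both barriers are in electronic energy in the gas phase. Next, from B3LYP-D3(BJ)/def2-SVP to M06-2X/6-311+G(d,p)//B3LYP-D3(BJ)/def2-SVP the barrier, counted from the reactant at its lowest located minimum, rises by 6.2 kcal/mol; both barriers are in electronic energy in the gas phase. Then, from B3LYP-D3(BJ)/def2-SVP to PBE0-D3(BJ)/def2-TZVP//B3LYP-D3(BJ)/def2-SVP the barrier, counted from the reactant at its lowest located minimum, rises by 1.6 kcal/mol; both barriers are in electronic energy in the gas phase.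

Where does the step lead? The step has a reaction energy of -40.8 kcal/mol in electronic energy between the minima at the two ends of the path at ωB97M-V/def2-TZVP//B3LYP-D3(BJ)/def2-SVP in the gas phase. The path also has a reaction energy of -42.3 kcal/mol in electronic energy between the minima at the two ends of the path at B3LYP-D3(BJ)/def2-SVP in the gas phase. A third figure is a reaction energy of -38.5 kcal/mol in electronic energy between the reactant and the product, each at its lowest located minimum at ωB97M-V/def2-TZVP//B3LYP-D3(BJ)/def2-SVP in the gas phase. The blind forecast of -28.0 kcal/mol for the reaction energy in electronic energy between the reactant and the product, each at its lowest located minimum at ωB97M-V/def2-TZVP//B3LYP-D3(BJ)/def2-SVP in the gas phase came out 10.5 kcal/mol too high.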